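A benzene ring bearing a cyano group sits on the imine nitrogen of the open-chain reactant, and the reaction is drawn as `N#Cc1cccc(/[N:6]=[CH:8]/[CH:1]=[N+:4]=[N-:3])c1>>N#Cc1cccc(-[n:6]2[cH:8][cH:1][n:4][n:3]2)c1`.

The step drawn here, read from left to right, is a ring closure of an alpha-diazoimine to a 1,2,3-triazole.

The cyano group stands meta to the ring carbon that carries N6. N6 is doubly bonded to C8, which bears one hydrogen and is singly bonded to C1. C1 also bears one hydrogen and is doubly bonded to N4, the formally positive central nitrogen of the diazo group. N4 is doubly bonded to the terminal N3, which carries the formal negative charge and has no substituent. The open chain thus runs through five atoms, from N6 at one end to N3 at the other. In the step, N6-N3 forms and joins those two ends. N6-C8 and C1-N4 drop to single bonds, and C8-C1 rises to a double bond. The product has a new five-membered ring of three nitrogens and two carbons. N6 now has the aryl ring, C8 and N3 as its three neighbours, and the formal charges on N4 and N3 are gone.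

The two barriers told here count from the minimum at the reactant end of the path; in this class one molecule passes through the saddle point; all at B3LYP-D3(BJ)/def2-SVP, geometries and harmonic frequencies too, as an ideal gas at 298.15 K and 1 atm. Three terms lead from the electronic barrier to the free energy of activation: zero-point energy, thermal enthalpy, and minus the temperature times the entropy, each as a change. This step's barrier: 7.8 kcal/mol in electronic energy, 8.4 kcal/mol in free energy; the correction is +0.6 kcal/mol. +1.3 kcal/mol is the entropy term by itself: translation and nearly all rotation of the single molecule carry through to the saddle point unchanged. In the 38 steps counted for this class the median correction is +0.8 kcal/mol, four in five from +0.2 kcal/mol to +1.1 kcal/mol; this step's correction lies inside that range. With 0.8 kcal/mol added, the electronic barrier met the barrier in free energy within 0.6 kcal/mol in at least four of five counted steps; the same serves for a further step of the class. Here: 8.6 kcal/mol by the sum, 8.4 kcal/mol by the calculation: 0.2 kcal/mol apart, inside the margin.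

How often such an estimate holds was counted on some computed cases of the class; for further cases it may hold less often.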